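How far along its path does the saddle point of this step lie, and where does that stand among other steps of its class?

Let us begin at the reactant end of the path, before any bond has started to change. The reaction as drawn is `C/[C:5](=[CH:4]/[C:2](c1ccco1)=[O:1])[O:8][CH:6]=O>>C[C:5](/[CH:4]=[C:2](/c1ccco1)[O:1][CH:6]=O)=[O:8]`. As drawn, from left to right, this step is a 1,5-shift of an acyl group between the two oxygens of an enol ester of a 1,3-dicarbonyl compound.

Take the reactant atom by atom. A methyl group stands on C5. C5 is one end of a carbon-carbon double bond: it is doubly bonded to C4 and singly bonded to O8. C4 carries one hydrogen and is singly bonded to C2. C2 is a ketone carbon, doubly bonded to O1, and its third neighbour is a furan ring, attached through the ring carbon next to the ring oxygen. O8 is bonded in turn to C6, the carbon of a formyl group, which has one hydrogen and one doubly bonded oxygen. That formyl group is the acyl group of this step.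

Now walk along the chain from one oxygen to the other: O1, C2, C4, C5, O8. That makes five atoms, with C6 attached at the O8 end. O1 has no bond to C6 in the reactant.

Comparing the two sides of the reaction tells us what has to happen. O1-C6 forms. O8-C6 breaks. One bond forms and one breaks, both at C6, and C6 keeps its hydrogen and its doubly bonded oxygen. The chain between the two oxygens reorganises: C2-C4 rises to a double bond, C5-O8 rises to a double bond, O1-C2 drops to a single bond, and C4-C5 drops to a single bond.

In the product, C5 is the ketone carbon, bearing the methyl group and doubly bonded to O8. C2 bears the furan ring, is doubly bonded to C4 and holds O1, which now carries the formyl group. The product is again an enol ester, with the formyl group on the other oxygen. The enol carbon bears a methyl group in the reactant and a furan ring in the product.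

How far, then, have O1-C6 and O8-C6 come at the saddle point?

At B3LYP-D3(BJ)/def2-SVP in the gas phase: electronic energies, counted from the minimum at the reactant end of the path; a bond's progress is the share made of its change in Wiberg bond order between the path's two ends. This step's barrier is 10.8 kcal/mol and its reaction energy +0.2 kcal/mol. The saddle point has O1-C6 at 1.67 Å (bond order 0.54) and O8-C6 at 1.68 Å (bond order 0.53). 51%: so far, on the mean, the two forming and breaking bonds have come at the saddle point; over 73 steps of the class, computed alike, the median is 50%, and the middle eight tenths run from 49% to 51%: this step lies at the upper edge of that span. Halved at the median of their reaction energies, +0.3 kcal/mol, these steps show a median of 50% at the saddle points of the half with the lower reaction energies and of 51% in the other half: in this class the two halves do not part clearly; this step is of the half with the lower reaction energies. Three classes, computed alike and ordered by their median reaction energies, each with that median and, behind it, the median of how far the bonds have come at its saddle points: a 1,3-dipolar cycloaddition of an azomethine ylide to an alkyne, 123 steps: -67.2 kcal/mol, 21%; a propargyl Claisen-type [3,3]-sigmatropic rearrangement to an allene, 120 steps: -24.9 kcal/mol, 38%; this step's class, 73 steps: +0.3 kcal/mol, 50%.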